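`CO[C:5](=O)[C@@:1]1(C)[CH:4]=[CH:2][CH:7]=[C:8]1OC(C)C>>CO[C:5](=O)[C@@H:4]1[C:1](C)=[C:8](OC(C)C)[CH:7]=[CH:2]1`

`CO[C:5](=O)[C@:1]1(C)[CH:4]=[CH:2][CH:7]=[C:8]1Br>>CO[C:5](=O)[C@H:4]1[C:1](C)=[C:8](Br)[CH:7]=[CH:2]1`

The two reactions shown share their class: either one, taken from left to right as drawn, is a [1,5]-sigmatropic shift of an acyl group around a cyclopentadiene ring.

The isopropoxy member and the bromo member share a five-membered carbon ring and the same set of bond changes. On the left-hand side of each stands a ring in which C1 is the one saturated ring atom: it carries a methyl group and the ester group, attached through the carbonyl carbon C5, and the ring double bonds are C4-C2 and C7-C8. On the right-hand side stands a ring in which C4 is the saturated ring atom, carrying a hydrogen atom and the ester group. The right-hand side has the new bond C5-C4, and C5-C1 is gone. In the ring, C1-C8 rises to a double bond and C2-C7 rises to a double bond, while C4-C2 drops to a single bond and C7-C8 drops to a single bond. The one group that is changed is the substituent on C8: an isopropoxy group, bound through oxygen, in the isopropoxy member and a bromine atom in the bromo member. On each side it sits on C8, an atom of C1-C8 and C7-C8, next to C1 and two ring bonds from C4.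

Structures are not part of the comparison: reactants and products are the gas-phase ones in both media; right-hand side less left-hand side, taken between the reactant and the product, each at its lowest located minimum: that is either member's reaction energy; which member has the lower, that is the more negative, reaction energy is said only for differences above 1.0 kcal/mol; neither the kind of energy nor the level changes: each number is an electronic reaction energy at B3LYP-D3(BJ)/def2-SVP.

In the gas phase, -0.2 kcal/mol is computed as the reaction energy of the isopropoxy member, -3.0 kcal/mol as that of the bromo member; the two differ by 2.8 kcal/mol, with the bromo member the lower.

The reaction energies in a conductor-like polarizable continuum model of toluene are -0.3 kcal/mol (the isopropoxy member) and -3.0 kcal/mol (the bromo member); the bromo member's reaction energy is the lower of the two, by 2.7 kcal/mol.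

On paper, the bromo member's reaction forwards and the isopropoxy member's backwards add up to an exchange, whose energy is the bromo member's reaction energy less the isopropoxy member's.

Between the gas phase and the conductor-like model of toluene the shifts in reaction energy are -0.1 kcal/mol for the isopropoxy member, 0.0 kcal/mol for the bromo member; the difference reads -2.8 kcal/mol in the gas phase and -2.7 kcal/mol in the conductor-like model of toluene and so changes by 0.1 kcal/mol.

Within the class (126 counted pairs from 121 reactions), this change of medium shifts a reaction energy by 0.2 kcal/mol and the difference within a pair by 0.1 kcal/mol, median sizes; in eight pairs out of ten the difference changes by at most 0.3 kcal/mol; a lower member can be named in the gas phase in 60 pairs: in the conductor-like model of toluene the same member is lower in 56, the other in none, and the call is too close in 4; that count includes this pair.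

In the case of one more pair from this class, carry the difference in the gas phase over unchanged; eight times out of ten the difference in the conductor-like model of toluene lies within 0.3 kcal/mol of that; of the 60 ranked pairs the ranking survives in 56; for a single reaction energy the median shift is 0.2 kcal/mol, two times the difference's 0.1 kcal/mol or more; whether the continuum model is right in itself, these counts do not say.

For this pair the rule is off by 0.1 kcal/mol, a miss within the 0.3 kcal/mol that covers eight pairs in ten; the bromo member stays the lower member, in the gas phase and in the conductor-like model of toluene.

How often such an estimate holds was counted on some computed cases of the class; for further cases it may hold less often.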